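`CCCC(CCC)[S@@H+:6][SiH2-:7]`

I start with the drawing. The sulfur S6 carries a branched alkyl group, two propyl chains on one carbon, and that carbon is the one bonded to S6. S6 also holds H6 and the silicon Si7. That makes three bonds at S6, and S6 wears a formal plus charge. Si7 holds S6 and two hydrogens of its own, and it wears a formal minus charge. So plus and minus sit on neighbouring atoms. I write the step down: `CCCC(CCC)[S@@H+:6][SiH2-:7]>>CCCC(CCC)[S:6][SiH3:7]`. As drawn, from left to right, this step is a shift of a hydrogen from sulfur to silicon in the Lewis adduct of a silylene with a single thiol molecule, the second half of the insertion into the S-H bond, computed in the gas phase.

Now I count what changes. On the right, S6 has two bonds, one to carbon and one to Si7. Si7 has four, one to S6 and three to hydrogen. Both formal charges are gone. So H6 is the atom that moves. Si7-H6 forms. S6-H6 breaks. The alkyl group stays on S6, and S6 stays bonded to Si7. I owe myself three answers: where the top of the path lies, how high it stands, and how far the bonds have come there.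

I fix my terms now. By bond order is meant the Wiberg bond order in the IAO basis, by charge the IAO charge. Here the level is B3LYP-D3(BJ)/def2-SVP in the gas phase, energies are told in electronic energy and a barrier is measured from the minimum at the reactant end of the path, save where something else is named. The path has a single stage.

I go along the path and keep my eye on H6, with Si7-H6 and S6-H6 as the two bonds to read. 28% into the stretch of the path in which the bonds change, the electronic energy at B3LYP-D3(BJ)/def2-SVP in the gas phase stands at 11.7 kcal/mol above the minimum at the reactant end of the path; Si7-H6 is 1.97 Å long (bond order 0.18), S6-H6 is 1.40 Å long (0.79).

Where does the transition state lie? The transition state comes at 61% of the stretch of the path in which the bonds change.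

How high does it stand? The calculation gives a 14.7 kcal/mol barrier at B3LYP-D3(BJ)/def2-SVP in the gas phase, in electronic energy, above the minimum at the reactant end of the path. Beside it stands an 18.4 kcal/mol barrier at ωB97M-V/def2-TZVP//B3LYP-D3(BJ)/def2-SVP in the gas phase, in electronic energy, above the minimum at the reactant end of the path.

How far have the two bonds come there? The two forming and breaking bonds have made 57% of their change in bond order at the transition state, on average: by that measure (under 40% early, over 60% late) it is central; where it lies on the way, in per cent of the stretch, is another measure.

I go on past the transition state and read Si7-H6 and S6-H6 again. 92% into the stretch of the path in which the bonds change, the electronic energy at B3LYP-D3(BJ)/def2-SVP in the gas phase stands at 9.0 kcal/mol above the minimum at the reactant end of the path; Si7-H6 is 1.51 Å long (bond order 0.85), S6-H6 is 1.97 Å long (0.13). The point at 92% of that stretch is not the path's end: its energy stands 53.1 kcal/mol above the minimum at the product end of the path. The calculation finds a reaction energy of -44.1 kcal/mol at B3LYP-D3(BJ)/def2-SVP in the gas phase, in electronic energy, between the minima at the two ends of the path.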